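Question: what does "the barrier" mean for the cycloaddition of `C=C/C=C/OC` with `C=CC#N`, and which figures can rightly carry that name?

Answer. Read the structures as drawn. In `CO/[CH:6]=[CH:4]/[CH:8]=[CH2:7]` the methoxy group sits on C6, one terminus of the four-carbon chain C6, C4, C8, C7, and the other terminus C7 is an unsubstituted methylene end. In `N#C[CH:5]=[CH2:1]` the cyano group sits on C5, and C1 is a methylene end. In the product `CO[C@H:6]1[CH:4]=[CH:8][CH2:7][CH2:1][C@@H:5]1C#N` two bonds are new: C7-C1 forms and C6-C5 forms, so the carbon bearing the methoxy group becomes the neighbour of the carbon bearing the cyano group. C7-C8, C4-C6 and C1-C5 each drop to a single bond, while C8-C4 rises to a double bond. At the transition state, which is exo, the reacting atoms form a ring of six atoms. There is one saddle point. How high does it lie, in which kind of energy, and counted from where?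

A convention comes before any figure: unless something else is named, an energy here is an electronic energy at ωB97M-V/def2-TZVP on geometries from B3LYP-D3(BJ)/def2-SVP in the gas phase, and a barrier is counted from the separated molecules. On that footing the calculation gives a barrier of 17.1 kcal/mol in electronic energy above the separated molecules at ωB97M-V/def2-TZVP//B3LYP-D3(BJ)/def2-SVP in the gas phase.

Now the kind of energy is varied while the zero stays. With the vibrational ground level included, the saddle point stands for a barrier of 18.7 kcal/mol in electronic energy with zero-point energy above the separated molecules at ωB97M-V/def2-TZVP//B3LYP-D3(BJ)/def2-SVP in the gas phase. The enthalpy of activation is the difference in heat content between the transition state and the reactants, thermal terms included. For this step it amounts to a barrier of 18.0 kcal/mol in enthalpy above the separated molecules at ωB97M-V/def2-TZVP//B3LYP-D3(BJ)/def2-SVP in the gas phase. The step to free energy yields a barrier of 30.8 kcal/mol in free energy (harmonic, 1 atm) above the separated molecules at ωB97M-V/def2-TZVP//B3LYP-D3(BJ)/def2-SVP in the gas phase. As to the size of that step on the geometry level, going from electronic energy to free energy (harmonic, 1 atm) at B3LYP-D3(BJ)/def2-SVP in the gas phase raises the barrier, counted from the separated molecules, by 13.7 kcal/mol. Treating the low modes differently leads to a barrier of 31.5 kcal/mol in free energy (low modes after Grimme, 1 atm) above the separated molecules at ωB97M-V/def2-TZVP//B3LYP-D3(BJ)/def2-SVP in the gas phase. Changing the standard state as well leaves a barrier of 29.6 kcal/mol in free energy (low modes after Grimme, 1 M) above the separated molecules at ωB97M-V/def2-TZVP//B3LYP-D3(BJ)/def2-SVP in the gas phase.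

Finally the starting point of the count. The two partners can form a complex, and this complex is a second zero. In electronic energy the computed value from it is a barrier of 17.7 kcal/mol in electronic energy above the complex of the two partners at ωB97M-V/def2-TZVP//B3LYP-D3(BJ)/def2-SVP in the gas phase. In free energy the same zero goes with a barrier of 21.6 kcal/mol in free energy (harmonic, 1 atm) above the complex of the two partners at ωB97M-V/def2-TZVP//B3LYP-D3(BJ)/def2-SVP in the gas phase. How far apart do the two zeros lie on the geometry level? There, counted from the complex of the two partners the barrier in electronic energy at B3LYP-D3(BJ)/def2-SVP in the gas phase is 2.2 kcal/mol higher than counted from the separated molecules. The depth of the complex is no sharp number here: in a double-zeta basis close partners borrow each other's basis functions, and that lowers both the complex and the transition state by a few kcal/mol against the separated molecules.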